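Take a look at the reaction on the board: `O=[C:7]1[O:1][CH2:8][CH:9]=[CH:4][C@H:3]1c1ccco1>>O=[C:7]=[O:1].c1coc(/[CH:3]=[CH:4]/[CH:9]=[CH2:8])c1`. What sits on the atoms that react? C3 bears the furan ring, attached through the furan carbon next to the furan oxygen, and it also bears one hydrogen. C3 is bonded to C7, the carbonyl carbon, which holds its carbonyl oxygen and the ring oxygen O1. O1 is bonded to C8, a methylene carbon, and C8 is bonded to C9. C9 and C4 are the two carbons of the ring's double bond, each with one hydrogen, and C4 is bonded to C3.

How large is this ring? Count it with me: C3, C7, O1, C8, C9, C4. You have a six-membered ring, a cyclic ester with one carbon-carbon double bond.

What has to happen to reach the right-hand side? Look at the small product, carbon dioxide. It holds C7, O1 and the carbonyl oxygen. To set that unit free, C3-C7 breaks and C8-O1 breaks. O1-C7 rises to a double bond. And what remains of the ring? You are left with the four-carbon chain C3, C4, C9, C8, and each of its two ends has lost a partner. C3-C4 rises to a double bond, C9-C8 rises to a double bond, and C4-C9 drops to a single bond. Notice that the furan ring appears nowhere in this list of changes: it stands on C3 on both sides of the arrow. C3 is the one stereocentre on the left; on the right it is a doubly bonded carbon, so that mark is gone.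

How high is the saddle point on the way there?

Energies are electronic, at B3LYP-D3(BJ)/def2-SVP; the barrier is counted from the minimum at the reactant end of the path; each number in a solvent rests on single points at the gas-phase geometries and is set against the gas phase; 0.5 kcal/mol or less counts as about the same. The calculation gives a barrier of 36.4 kcal/mol in the gas phase. For acetonitrile, the conductor-like model lowers the barrier by 1.4 kcal/mol; SMD lowers it by 0.8 kcal/mol. For toluene, the conductor-like model lowers the barrier by 0.7 kcal/mol; SMD leaves it unchanged to the tenth of a kcal/mol: the second counts as about the same as in the gas phase. Acetonitrile leaves the barrier 0.7 kcal/mol below where toluene leaves it, both in the conductor-like model. Charges are IAO charges. The labelled atoms are the ring atoms as drawn, C3, C4, C9, C8, O1 and C7, and at them C3-C7 and C8-O1 break, C3-C4, C9-C8 and O1-C7 rise to double bonds, and C4-C9 drops to a single bond. Signs aside, the labelled atoms bear about as much charge at the transition state as at the reactant end of the path. Of every 100 steps computed alike whose labelled atoms bear about as much charge, signs aside, at the transition state, acetonitrile in the conductor-like model lowers the barrier in 51, leaves it about the same in 33 and raises it in 16: this step is one of the 51 with the lower barrier; in SMD acetonitrile lowers this step's barrier.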